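A hydroxyl group sits on a vinyl carbon in one molecule, and an amino group and a carbonyl oxygen share one carbon in the other: `C=[CH:4][OH:1].CC(O)[C:3](N)=[O:8]>>C=[CH:4][O:8][C:3](N)(C(C)O)[OH:1]`. A class here gathers steps in which the same bonds change; in this step two carbon-oxygen bonds form, a carbon-oxygen bond breaks and a carbon-oxygen double bond becomes a single bond; its fellow members are steps that start from two molecules, from a public data set, recomputed here. Membership goes by the changing bonds and by which of them share an atom, not by what else the molecules bear; the largest member has 10 non-hydrogen atoms.

What are the two molecules? The first is ethenol: C4 carries the hydroxyl oxygen O1 and is double-bonded to a methylene end. The second is lactamide, whose amide carbon C3 is double-bonded to O8 and carries the amino group and a hydroxyethyl group. The carbon of that group next to C3 holds a hydroxyl group of its own and a methyl group.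

Which bonds change, and between which atoms? C4-O1 breaks and C3-O1 forms, which takes O1 from C4 to C3. O8-C4 forms as a new bond, and C3-O8 drops to a single bond. At the saddle point the reacting atoms C3, O1, C4 and O8 form a ring of four atoms.

What is new in the product, `C=[CH:4][O:8][C:3](N)([OH:1])C(C)O`? C3 now bears O1 as a hydroxyl group, and O8 is an ether oxygen between C3 and the vinyl carbon C4.

Counted from the separated molecules: electronic energies, gas phase, geometries from B3LYP-D3(BJ)/def2-SVP throughout.

+0.6 kcal/mol: by so much this step's barrier moves from B3LYP-D3(BJ)/def2-SVP, 66.8 kcal/mol, to ωB97M-V/def2-TZVP, 67.4 kcal/mol. Among the 102 steps of its class computed alike the median move is +2.9 kcal/mol; between +1.4 kcal/mol and +4.6 kcal/mol lie eight of ten: this step lies under the lower end of that span. The barrier at B3LYP-D3(BJ)/def2-SVP with the class's median added came within 1.7 kcal/mol of the barrier at ωB97M-V/def2-TZVP in eight of ten or more of these steps: allow for as much on a next step of the class. With nothing added this step's barriers at B3LYP-D3(BJ)/def2-SVP and at ωB97M-V/def2-TZVP lie 0.6 kcal/mol apart; with the median added the sum reads 69.7 kcal/mol and misses by 2.3 kcal/mol: outside the allowance; here the barrier at B3LYP-D3(BJ)/def2-SVP taken as it is lies nearer than the sum. This step is itself among the 102 steps counted.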